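Question: in `[n:3]1[n:6][c:4]([OH:2])[n:9][o:8]1>>[N:3]([N:6]=[C:4]=[N:9][OH:2])=[O:8]`, has the ring bond between oxygen and the nitrogen next to the hydroxyl-bearing carbon come further at the transition state than the bond from that carbon to its hydroxyl oxygen?

Answer: The reactant `[n:3]1[n:6][c:4]([OH:2])[n:9][o:8]1` is a five-membered ring of one carbon, three nitrogens and one oxygen, with a hydroxyl group on the carbon. The product `[N:3]([N:6]=[C:4]=[N:9][OH:2])=[O:8]` is an open chain with a nitroso end and a hydroxyl end. O2-N9 forms; O2-C4 and N9-O8 break.

Reactant end of the path, transition state, product end: in that order, the Wiberg orders (IAO basis, at B3LYP-D3(BJ)/def2-SVP) of the bonds that change: O2-N9 0.13, 0.77, 1.01; O2-C4 1.12, 0.59, 0.08; N9-O8 1.10, 0.06, 0.04; C4-N6 1.17, 1.65, 1.86; C4-N9 1.55, 1.57, 1.92; N3-N6 1.70, 1.09, 0.90; O8-N3 1.11, 1.83, 1.99.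

N9-O8 is the ring bond that opens the cycle and O2-C4 holds the hydroxyl group on the ring carbon; of the bonds that form or break, N9-O8, which breaks, has come furthest at the transition state, 98% of its change in bond order, and O2-C4, which breaks, least, 51%.

Again reactant end, transition state, product end of the path: the labelled atoms' IAO charges, at B3LYP-D3(BJ)/def2-SVP, in e: O2 -0.42, -0.29, -0.38; C4 0.38, 0.44, 0.33; N6 -0.16, -0.30, -0.27; N3 0.06, 0.19, 0.19; O8 -0.07, -0.26, -0.14; N9 -0.17, -0.17, -0.12.

O8 is the ring oxygen, which stays on N3 and is drawn in the product as the oxygen of the nitroso group; at the transition state O8 is more negative than at the reactant end of the path, by 0.19 e, and than at the product end, by 0.12 e. O2 is the hydroxyl oxygen that migrates from carbon to nitrogen, and N3 is the ring nitrogen between O8 and N6; on the way to the transition state O2 and N3 have become more positive by 0.13 e and 0.13 e: the two largest such shifts among the labelled atoms. Signs left aside, there is more charge on the labelled atoms at the transition state than at the reactant end of the path or at the product end.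

Reactant end of the path, transition state, product end: in that order, the sum of the Wiberg orders of the changing bonds that end at one atom: O8 (N9-O8 and O8-N3): 2.21, 1.89, 2.03, the transition state's the lowest of the three; O2 (O2-N9 and O2-C4): 1.25, 1.36, 1.09, the transition state's the highest of the three; N3 (N3-N6 and O8-N3): 2.81, 2.92, 2.89, the transition state's neither the lowest nor the highest of the three by as much as 0.10.

Where a labelled atom with two or more changing bonds is more negative at the transition state than at either end of the path, the sum of these bonds' orders is lowest at the transition state, by 0.10 or more against both ends, in 95 of every 100 such atoms in the steps computed for this set as this one was, neither lowest nor highest by that much in 5, and highest in 0; O8 belongs to the 95 with the lowest sum at the transition state.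

For the ring opening with migration of the hydroxyl group, the calculation gives a barrier in electronic energy above the minimum at the reactant end of the path at ωB97M-V/def2-TZVP//B3LYP-D3(BJ)/def2-SVP in the gas phase that comes to 95.7 kcal/mol.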